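`C[NH:8]O.[H]/N=[C:3](\N)[C:5]#N`

The bonds to be made and broken, H8-C3, N8-C5, N8-H8 and C3-C5, are those of the reaction `C[NH:8]O.[H]/N=[C:3](\N)[C:5]#N>>C[N:8](O)[C:5]#N.[H]/N=[CH:3]\N`. The bonds that change in this step: a carbon-hydrogen bond forms, a carbon-nitrogen bond forms, a carbon-carbon bond breaks and a hydrogen-nitrogen bond breaks; the members of its class, steps that start from two molecules, drawn from a public data set and recomputed here, share this pattern. Membership goes by the changing bonds and by which of them share an atom, not by what else the molecules bear; the largest member has 10 non-hydrogen atoms.

One partner is a hydroxylamine whose nitrogen, N8, bears a methyl group, a hydroxyl group and H8, the one hydrogen on that nitrogen. The other is an amidine: C3 carries a double bond to an imine nitrogen with one hydrogen, a single bond to an amino group, and a single bond to C5. C5 is the carbon of a cyano group, triple-bonded to its nitrogen, and bears no hydrogen. Neither molecule carries a formal charge as drawn. The two atoms that trade partners are H8 on N8 and C5 on C3. At the saddle point the reacting atoms N8, H8, C3 and C5 form a ring of four atoms, with H8 between N8 and C3 and with C5 between C3 and N8. New in `C[N:8](O)[C:5]#N` is the cyano group on N8, beside the methyl and hydroxyl groups; new in `[H]/N=[CH:3]\N`, which is formamidine, is the former H8 on C3, beside the imine nitrogen and the amino group.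

Barriers from the separated molecules, in electronic energy, in the gas phase, on geometries optimised at B3LYP-D3(BJ)/def2-SVP. At B3LYP-D3(BJ)/def2-SVP this step's barrier is 70.4 kcal/mol, at ωB97M-V/def2-TZVP 77.8 kcal/mol: a move by +7.4 kcal/mol. Among the 90 steps of its class computed alike the median move is +7.3 kcal/mol; between +3.6 kcal/mol and +8.7 kcal/mol lie eight of ten: this step lies inside that span. For a next step computed alike expect the barrier at ωB97M-V/def2-TZVP within 3.7 kcal/mol of its barrier at B3LYP-D3(BJ)/def2-SVP plus the class's median: in the class itself that held for eight of ten or more of the steps. With nothing added this step's barrier at B3LYP-D3(BJ)/def2-SVP lies 7.4 kcal/mol from the one at ωB97M-V/def2-TZVP; the class's median brings it to 77.7 kcal/mol, which is 0.1 kcal/mol off: within the allowance. This step is itself among the 90 steps counted.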